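Let us begin with what stands on the board. We have two nitrile oxides, `[CH:6]#[N+:8][O-:5]` and `[O-:5][N+:8]#[C:6]c1ccc(F)cc1`, and each meets the same alkene, `[CH2:7]=[C:1](C)C`. The alkene has a bare methylene end at C7 and two methyl groups on C1. Two bonds form, C6-C7 and O5-C1, and the product in each case has a five-membered ring. The one thing we change is the group on C6: a hydrogen in one member, a 4-fluorophenyl ring in the other. That group stands directly on an atom that gains a bond, with the alkene and everything else left untouched.

What might we read into that from the structures alone? The forecaster reasoned that the linear C6-N8-O5 unit must bend to reach the alkene with both ends. The forecaster thought a hydrogen on C6 would give up no ring conjugation in that bending. The aryl ring should lose part of its overlap with the carbon-nitrogen triple bond, and it should have to rotate as well. The forecaster judged the pull of the para fluorine to be small and offset by the ring's donation. A phenyl ring beside the forming carbon-carbon bond should also sit in a tighter spot than a hydrogen. The forecaster expected the hydrogen member to have the lower barrier, by a margin resting mainly on the lost conjugation and that tighter contact.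

Barriers are counted from the separated molecules; unless something else is named they are given in electronic energy, in the gas phase, at ωB97M-V/def2-TZVP//B3LYP-D3(BJ)/def2-SVP. The blind forecast that the hydrogen member would have the lower barrier does not hold: the barrier in electronic energy above the separated molecules at ωB97M-V/def2-TZVP//B3LYP-D3(BJ)/def2-SVP in the gas phase for the hydrogen member, 14.3 kcal/mol, is higher than that for the 4-fluorophenyl member, 13.1 kcal/mol. On the size of the gap, the blind forecast of 2.5 kcal/mol for the gap by which the hydrogen member would lie below the other, both barriers taken in electronic energy above the separated molecules at ωB97M-V/def2-TZVP//B3LYP-D3(BJ)/def2-SVP in the gas phase, came out 3.7 kcal/mol too large. Read from one member to the other, the barrier in electronic energy above the separated molecules at ωB97M-V/def2-TZVP//B3LYP-D3(BJ)/def2-SVP in the gas phase of the 4-fluorophenyl member lies 1.2 kcal/mol below that of the hydrogen member.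

Now we go to the two saddle points, one bond at a time, where the reacting atoms form a ring of five atoms. The group stands on C6. The bond to ask about next is C6-C7, and we write its partner O5-C1 beside it. In the hydrogen member the calculation has 2.21 Å for C6-C7 and 2.48 Å for O5-C1 at the transition state of the hydrogen member. For the 4-fluorophenyl member the optimised structure has 2.23 Å for C6-C7 and 2.43 Å for O5-C1 at the transition state of the 4-fluorophenyl member.

Now the oxygen end, at some remove from the group we changed. O5-C1 at the transition state of the 4-fluorophenyl member, 2.43 Å, is shorter than that bond at the transition state of the hydrogen member, 2.48 Å.

What about the progress of the bonds? Bond orders are Wiberg bond orders in the IAO basis, at B3LYP-D3(BJ)/def2-SVP. The two members are about the same in the C6-C7 distance, the mean share of their change in bond order that the two forming bonds have made and the synchronicity, all at the transition state. As for the place of the saddle point on the path, the transition state is early in both members.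

Where does the step end? It ends at the closed rings, `CC1(C)CC=NO1` and `CC1(C)CC(c2ccc(F)cc2)=NO1`. The reaction energy in electronic energy between the separate, relaxed molecules of the two sides at ωB97M-V/def2-TZVP//B3LYP-D3(BJ)/def2-SVP in the gas phase for the 4-fluorophenyl member, -52.7 kcal/mol, is lower than that for the hydrogen member, -51.3 kcal/mol.

One more pair of barriers remains on the board, taken from the method that gave us the geometries. The barrier in electronic energy above the separated molecules at B3LYP-D3(BJ)/def2-SVP in the gas phase for the 4-fluorophenyl member, 8.2 kcal/mol, is lower than that for the hydrogen member, 9.6 kcal/mol.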